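In `C[C@H]1[C@H]2[CH2:9][O:7][C@@H]12` the reacting carbon C9 is a ring methylene group: it bears H9a and H9b and is bonded to the ring oxygen O7 and to a carbon of a cyclopropane ring. O7 in turn is bonded to the adjacent carbon of that same cyclopropane ring. C9, O7 and these two cyclopropane carbons therefore make up a four-membered ring, an oxetane, which shares one carbon-carbon bond with the three-membered ring. The remaining cyclopropane carbon bears a methyl group and one hydrogen, and it is bonded to neither C9 nor O7. The reactant is neutral, has no formal charges and holds no multiple bond. The step as drawn is `C[C@@H]1[C@H]2[C@@H]1[CH2:9][O:7]2>>C[C@@H]1[C@H]2[C@@H]1[C-:9]=[O+:7]2.[H][H]`. Its class: steps of two public data sets, computed anew, in which bonds between the same elements form, break and change their order in the same pattern.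

The reacting atoms are C9, O7, H9a and H9b. C9-H9a and C9-H9b break, and both hydrogens leave from the same carbon. H9a-H9b forms, so two bonds break and one forms, and no second molecule enters the step. C9-O7 rises to a double bond. At the saddle point, three of the four named atoms form a ring, and C9-O7 lies outside it. The methyl group, the three-membered ring and the bond from O7 to its cyclopropane carbon stand unchanged on both sides of the arrow as drawn. New in `C[C@H]1[C@H]2[C-:9]=[O+:7][C@@H]12` is the double bond between C9 and O7: C9 now bears no hydrogen and a formal negative charge, and O7 bears a formal positive charge. The second product is dihydrogen, `[H][H]`.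

Geometries from B3LYP-D3(BJ)/def2-SVP; on them electronic energies in the gas phase, barriers from the minimum at the reactant end of the path. This step's barrier is 88.6 kcal/mol at B3LYP/def2-SVP and 88.0 kcal/mol at B3LYP-D3(BJ)/def2-SVP: it moves by -0.6 kcal/mol. The 75 steps of its class computed alike show -0.7 kcal/mol in the median for that change, eight of ten between -0.9 kcal/mol and -0.5 kcal/mol: this step lies inside that span. What to allow for on a next step of this class computed alike: 0.2 kcal/mol around the barrier at B3LYP/def2-SVP with the class's median added, as in eight of ten or more of these steps. For this step too the sum came within the allowance: 87.9 kcal/mol, 0.1 kcal/mol from its barrier at B3LYP-D3(BJ)/def2-SVP; with nothing added the two barriers lie 0.6 kcal/mol apart; this step is one of the 75 steps counted.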